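`[F:1][C:7][F:2].CC(C)(c1cccc(C#N)c1)[C:8]#[CH:5]>>CC(C)(c1cccc(C#N)c1)[C:8]1=[CH:5][C:7]1([F:1])[F:2]`

`[F:1][C:7][F:2].CC(C)(c1cccc(F)c1)[C:8]#[CH:5]>>CC(C)(c1cccc(F)c1)[C:8]1=[CH:5][C:7]1([F:1])[F:2]`

Each of the two reactions drawn here, read from left to right, is an addition of a singlet carbene to an alkyne (a cyclopropene forms).

The single change between the two structures is one substituent on the benzene ring: the 3-cyanophenyl member carries a cyano group where the 3-fluorophenyl member carries a fluorine atom. That substituent stands meta to the ring carbon bonded to a quaternary carbon, and this quaternary carbon is bonded in turn to C8. The changed group sits on no reacting atom and on no atom next to one; the quaternary carbon and the ring carbons lie between it and C8.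

Both members start from difluorocarbene, whose carbon C7 bears F1 and F2. Its partner in each case is a terminal alkyne, in which C5 carries the hydrogen and C8 carries the quaternary carbon, with that carbon's two methyl groups and its aryl ring. In both members, C7 forms one new bond to C5 and one new bond to C8, and no drawn bond breaks. C5-C8 is a triple bond in the alkyne and a double bond in the product as drawn.

Each product is a cyclopropene, with a three-membered ring. Its ring atoms are C5, C7 and C8, with F1 and F2 on C7 and the quaternary carbon on C8.

Either member's barrier starts from the separated molecules; no structure is optimised anew for the other kind of energy: geometries and harmonic frequencies are those of B3LYP-D3(BJ)/def2-SVP; all barriers here come from one level, B3LYP-D3(BJ)/def2-SVP, in the gas phase; no lower barrier is named where the two lie within 1.0 kcal/mol; the free energies are for 298.15 K, each molecule taken as an ideal gas at 1 atm; two freely moving molecules have become one body at the saddle point, which trades translation and rotation for vibration, and the free energy counts this trade where the electronic energy does not.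

In electronic energy one finds a barrier of 3.8 kcal/mol for the 3-cyanophenyl member and of 5.7 kcal/mol for the 3-fluorophenyl member; the gap is 1.9 kcal/mol, and the lower barrier is the 3-cyanophenyl member's.

In free energy the barrier is 16.0 kcal/mol for the 3-cyanophenyl member and 17.5 kcal/mol for the 3-fluorophenyl member: the 3-cyanophenyl member has the lower barrier, by 1.5 kcal/mol.

The 3-cyanophenyl member's barrier moves by +12.2 kcal/mol from electronic energy to free energy, the 3-fluorophenyl member's by +11.8 kcal/mol; with its sign, as the 3-fluorophenyl member's barrier less the 3-cyanophenyl member's, the gap reads +1.9 kcal/mol and then +1.5 kcal/mol: a move of 0.4 kcal/mol.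

Among 79 counted pairs that 36 reactions of the class form, the median size of a barrier's move is 11.8 kcal/mol, that of a gap's move 0.2 kcal/mol; 0.5 kcal/mol or less is the move of eight gaps in ten; among the 33 pairs with a called gap in electronic energy the order is the same in free energy for 30, the other way round for none and too close to call for 3; this pair is among those counted.

As for a further pair of this class, carry the gap over from electronic energy to free energy unchanged and allow 0.5 kcal/mol, which covers eight cases of ten; against a gap's 0.2 kcal/mol, a barrier's own median move is 11.8 kcal/mol: twice as much or more; how true the harmonic treatment is lies outside these numbers.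

With 0.4 kcal/mol, the move of this pair's gap lies within the allowance of 0.5 kcal/mol; the pair's order holds: the 3-cyanophenyl member has the lower barrier in electronic energy and in free energy.

How often such an estimate holds was counted on some computed cases of the class; for further cases it may hold less often.

Outside that comparison, on the same geometries, the more reliable ωB97M-V/def2-TZVP gives electronic barriers of 11.1 kcal/mol for the 3-cyanophenyl member and 12.3 kcal/mol for the 3-fluorophenyl member.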